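Let us put the ring on the board and read what is drawn. The reactant is `Oc1cocn1`, with labels `Oc1co[cH:5][n:8]1`. It is a five-membered ring holding one oxygen and one nitrogen. C5 sits between these two heteroatoms and carries H5. N8 is bonded directly to C5 and bears no hydrogen. The hydroxyl group hangs on the ring carbon on the other side of N8, away from C5. The product is `Oc1c[o+][c-:5][nH:8]1`, drawn with a positive formal charge on the ring oxygen and a negative one on C5.

Two bonds change. C5-H5 breaks, and N8-H5 forms. C5 and N8 are already neighbours, so the hydrogen and these two atoms make up a ring of three atoms at the transition state.

What would one expect from this drawing alone? The forecaster reasoned that the hydroxyl group would be a spectator. It reasoned that the product should lie well above the reactant, because C5 would be left divalent and, it mistakenly thought, the delocalized ring would be given up; in fact the product's ring is still aromatic. The forecaster thought that the tight three-centre passage of the hydrogen over a bond of the ring should make the barrier very high. The forecaster concluded that the transition state would be late, since the step was expected to be so costly. It pictured the hydrogen as already removed from C5 there and only partway to N8, so C5-H5 would change before N8-H5. The forecaster expected no intermediate and a path in one stage, through one saddle point.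

Now we walk along the path, and we need two conventions. For the energies, barriers are counted from the minimum at the reactant end of the path; unless something else is named they are given in electronic energy, in the gas phase, at B3LYP-D3(BJ)/def2-SVP. For the bonds, by bond order is meant the Wiberg bond order in the IAO basis, by charge the IAO charge.

We begin on the reactant side and look at where H5 stands between its two partners. 24% into the stretch of the path in which the bonds change, the electronic energy at B3LYP-D3(BJ)/def2-SVP in the gas phase stands at 68.5 kcal/mol above the minimum at the reactant end of the path; N8-H5 is 1.45 Å long (bond order 0.17), C5-H5 is 1.21 Å long (0.73).

Where on the path is the top? The calculation places it so that the transition state lies at 48% of the stretch of the path in which the bonds change. On its position, the blind forecast that the transition state would be late does not hold: judged by how far the bond changes have come, the transition state is central.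

How high is that top? The calculation gives a 78.0 kcal/mol barrier in electronic energy above the minimum at the reactant end of the path at B3LYP-D3(BJ)/def2-SVP in the gas phase. A single-point energy on the same geometries gives a 75.8 kcal/mol barrier in electronic energy above the minimum at the reactant end of the path at ωB97M-V/def2-TZVP//B3LYP-D3(BJ)/def2-SVP in the gas phase. On the height, the blind forecast of 76.0 kcal/mol for the barrier in electronic energy above the minimum at the reactant end of the path at B3LYP-D3(BJ)/def2-SVP in the gas phase came out 2.0 kcal/mol too low, which counts as a hit.

Next we ask how the two bonds share the work at the top. In the calculation, at the transition state, C5-H5 and N8-H5 are about equally far along. Along the path, C5-H5 reaches half of its change at 46% of the stretch of the path in which the bonds change, and N8-H5 reaches half of its change at 49% of that stretch. On the sequence, the blind forecast that C5-H5 would change before N8-H5 along the path stays open: the calculation does not settle it.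

Does anything interrupt the passage of the hydrogen on the way across? On the shape of the path, the forecast that the path would run in one stage holds: the path has a single stage.

Finally we go to the product end and look once again at H5, at its distance from the carbon it has left and from the nitrogen that now holds it, and at the energy that remains there. 97% into the stretch of the path in which the bonds change, the electronic energy at B3LYP-D3(BJ)/def2-SVP in the gas phase stands at 57.4 kcal/mol above the minimum at the reactant end of the path; N8-H5 is 1.04 Å long (bond order 0.83), C5-H5 is 1.74 Å long (0.05).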